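In the reaction `COC(=O)[C:6]#[N+:5][S-:9].C=CC(=O)[CH:3]=[CH2:4]>>C=CC(=O)[C@H:3]1[C:6](C(=O)OC)=[N:5][S:9][CH2:4]1`, a methyl ester group stands on C6 and a ketone carbonyl group on C3, and these two groups are the neighbours of the carbons that take up the new carbon-carbon bond. The nitrile sulfide carries its ester carbon on C6, and from C6 the chain runs on through N5 to S9 at its end. C6-N5 is drawn as a triple bond; N5 bears a formal positive charge and S9 a formal negative one.

The other partner is divinyl ketone, whose carbonyl carbon holds two identical vinyl groups. One of them supplies the reacting atoms: C3 is its inner carbon, joined to the carbonyl carbon, and C4 is its methylene end. The remaining vinyl group takes no part in the bond changes as drawn and stands unchanged in the product.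

Three atoms of the chain, C6, N5 and S9, and two of the alkene, C3 and C4, make up the new ring. Reading the product, C6-C3 and S9-C4 form in the same step, so the carbon end of the chain meets the carbon bearing the ketone and the sulfur end meets the methylene end. C6-N5 is a double bond in the product, and C3-C4 drops to a single bond. The product is drawn with no formal charges. Its ring has five members, in the order C3, C6, N5, S9, C4. The ester group stays on C6 and the ketone carbonyl on C3, so the two groups stand on neighbouring ring atoms, and C3 now bears four different substituents. A single saddle point separates the complex of the two partners from this ring. How high is the barrier of this step?

Each number in a solvent rests on single points at the gas-phase geometries, in electronic energy at B3LYP-D3(BJ)/def2-SVP, and is set against the gas phase; the barrier is counted from the complex of the two partners; up to 0.5 kcal/mol counts as about the same. The calculation gives the step a barrier of 6.5 kcal/mol in the gas phase. For acetonitrile, the conductor-like model raises the barrier by 0.6 kcal/mol; SMD raises it by 1.1 kcal/mol. For toluene, the conductor-like model raises the barrier by 0.3 kcal/mol; SMD raises it by 1.0 kcal/mol: the first counts as about the same as in the gas phase. Between the two solvents in the conductor-like model the barrier differs by 0.3 kcal/mol, which counts as about the same. By charge is meant the IAO charge. The labelled atoms are C3 and C4 of the vinyl group and C6, N5 and S9 of the chain: C6-C3 and S9-C4 form at them, C6-N5 goes from a triple to a double bond, and C3-C4 drops to a single bond. Signs aside, the labelled atoms bear 0.24 e more charge at the transition state than at the reactant end of the path. In every 100 steps computed alike whose labelled atoms bear over 0.10 e more charge, signs aside, at the transition state, acetonitrile in the conductor-like model lowers the barrier in 64, raises it in 16 and leaves it about the same in 20: this step belongs to the 16 with the higher barrier; in SMD acetonitrile raises this step's barrier.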